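Notes to self on the cage closure of `N[C:9]1=[C:4](O)C[CH:1]=[N:8]N1` to `N[C:9]12N[N:8]1[CH:1]1C[C:4]12O`.

Start with what sits where. C9 carries the amino group and is joined to the ring nitrogen that bears a hydrogen. C4 carries the hydroxyl group and is joined to the methylene carbon. C9 and C4 share a double bond. On the other side of the six-membered ring, C1 is a carbon with one hydrogen, double-bonded to N8, with the methylene carbon as its other ring neighbour. N8 is joined to the same ring nitrogen that C9 is joined to.

Two new bonds are drawn in the product. C4-C1 forms, and C9-N8 forms. C9-C4 drops to a single bond and C1-N8 drops to a single bond. The four reacting atoms make a ring of four atoms. Beside it the product has two three-membered rings, one through the methylene carbon and one through the ring nitrogen.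

What would one expect from the structures alone? The forecaster reasoned that three small fused rings would put the product high above the reactant, so it expected a late transition state and a high barrier. The forecaster thought that the amino and hydroxyl groups would make C4 the nucleophilic end (mistakenly in the case of the hydroxyl group, which pushes π density towards C9), and that C1 would be the electrophilic end of the imine. It reasoned that C4 would reach for C1 before anything else happened. The forecaster pictured charge building up on C9 and N8 in the meantime, and it expected N8 to close onto C9 only afterwards. The path should then run through one transition state but in two distinct stages.

Conventions before any number: energies are given in electronic energy at B3LYP-D3(BJ)/def2-SVP in the gas phase, unless something else is named, and a barrier is counted from the minimum at the reactant end of the path. Also, the bond orders are of Wiberg's kind, in the IAO basis.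

Now walk along the path. A point in the middle of the stretch is worth a look, with both new contacts side by side: at 49% of the stretch of the path in which the bonds change the electronic energy at B3LYP-D3(BJ)/def2-SVP in the gas phase is 67.0 kcal/mol above the minimum at the reactant end of the path, with C4-C1 at 1.61 Å (bond order 0.68), C9-N8 at 2.23 Å (0.12).

Where does the top of the path lie? According to the calculation, the transition state comes at 74% of the stretch of the path in which the bonds change. On the position: the blind forecast that the transition state would be late holds: judged by how far the bond changes have come, the transition state is late.

The next thing to check is the far end of the stretch, where the contact between C9 and N8 is the one to watch. According to the calculation, at 97% of the stretch of the path in which the bonds change the electronic energy at B3LYP-D3(BJ)/def2-SVP in the gas phase is 77.5 kcal/mol above the minimum at the reactant end of the path, with C4-C1 at 1.49 Å (bond order 0.95), C9-N8 at 1.62 Å (0.78).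

Do the two bonds change one after the other? On the sequence: the blind forecast that C4-C1 would change before C9-N8 along the path holds: along the path C4-C1 changes before C9-N8. On the shape of the path: the forecast that the path would run in two stages does not hold: the path has a single stage.

How high is the climb? The calculation gives an 86.0 kcal/mol barrier in electronic energy above the minimum at the reactant end of the path at B3LYP-D3(BJ)/def2-SVP in the gas phase. With single-point energies on the same geometries it gives a 78.0 kcal/mol barrier in electronic energy above the minimum at the reactant end of the path at ωB97M-V/def2-TZVP//B3LYP-D3(BJ)/def2-SVP in the gas phase. On the height: the blind forecast of 60.0 kcal/mol for the barrier in electronic energy above the minimum at the reactant end of the path at B3LYP-D3(BJ)/def2-SVP in the gas phase came out 26.0 kcal/mol too low.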